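Read as drawn, the two partners are `[CH:8]#[N+:4][O-:2]` and `CO[C:5]1=[CH:1]CCCC1=O`. The first is a chain of three heavy atoms, C8, N4 and O2, with a formal positive charge on N4 and a formal negative charge on O2. The second is a six-membered ring ketone whose ring double bond joins C5 and C1. C5 bears a methoxy group and is bonded to the carbonyl carbon. C1 bears one hydrogen and is bonded to a ring methylene group. In the product `CO[C@@:5]12[CH:8]=[N:4][O:2][C@@H:1]1CCCC2=O`, C8-C5 and O2-C1 are new bonds, the C8-N4 triple bond has dropped to a double bond, and C5 no longer carries any double bond. The reacting atoms form a ring of five atoms at the transition state.

The forecaster reasoned that the methoxy group pushes electron density into the double bond and that the carbonyl group pulls it out. It reasoned that such a polarised alkene should react more easily than a plain cyclic one. Against this, the forecaster argued that making a fully substituted C5 and giving up the conjugation of the double bond with the ketone would push the barrier up somewhat. For the reaction energy, the forecaster expected a strong gain from trading two pi bonds for two sigma bonds. It thought that the fused bicycle, the fully substituted centre and the lost conjugation would trim that gain.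

On conventions, energies are given in electronic energy at ωB97M-V/def2-TZVP//B3LYP-D3(BJ)/def2-SVP in the gas phase, unless something else is named, and a barrier is counted from the separated molecules. For this saddle point the calculation gives a 17.3 kcal/mol barrier in electronic energy above the separated molecules at ωB97M-V/def2-TZVP//B3LYP-D3(BJ)/def2-SVP in the gas phase. The blind forecast of 14.0 kcal/mol for the barrier in electronic energy above the separated molecules at ωB97M-V/def2-TZVP//B3LYP-D3(BJ)/def2-SVP in the gas phase was 3.3 kcal/mol too low. The product side comes next, with a reaction energy in electronic energy between the separate, relaxed molecules of the two sides at ωB97M-V/def2-TZVP//B3LYP-D3(BJ)/def2-SVP in the gas phase that comes to -41.4 kcal/mol. As for that quantity, the blind forecast of -32.0 kcal/mol for the reaction energy in electronic energy between the separate, relaxed molecules of the two sides at ωB97M-V/def2-TZVP//B3LYP-D3(BJ)/def2-SVP in the gas phase was 9.4 kcal/mol too high.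

The same saddle point can be quoted in other kinds of energy. With vibrations included, going from electronic energy to electronic energy with zero-point energy at B3LYP-D3(BJ)/def2-SVP in the gas phase raises the barrier, counted from the separated molecules, by 1.2 kcal/mol. One kind further, going from electronic energy to enthalpy at B3LYP-D3(BJ)/def2-SVP in the gas phase moves the barrier, counted from the separated molecules, by 0.2 kcal/mol, which counts as about the same. The free energy is a different matter: going from electronic energy to free energy (harmonic, 1 atm) at B3LYP-D3(BJ)/def2-SVP in the gas phase raises the barrier, counted from the separated molecules, by 12.6 kcal/mol. When the low modes are treated after Grimme, the result is a 30.0 kcal/mol barrier in free energy (low modes after Grimme, 1 atm) above the separated molecules at ωB97M-V/def2-TZVP//B3LYP-D3(BJ)/def2-SVP in the gas phase. The standard state of a free energy for dissolved species is the reference concentration, one mole per litre, at which every species is counted in place of the reference pressure of a gas. Quoted on that footing, the step has a 28.0 kcal/mol barrier in free energy (harmonic, 1 M) above the separated molecules at ωB97M-V/def2-TZVP//B3LYP-D3(BJ)/def2-SVP in the gas phase.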